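`C[C:2]#[N+:5][CH2-:8].C/[CH:7]=[CH:3]\C(F)(F)F>>C[C:2]1=[N:5][CH2:8][C@H:7](C)[C@@H:3]1C(F)(F)F`

`C[C:2]#[N+:5][CH2-:8].C/[CH:7]=[CH:3]\CC#N>>C[C:2]1=[N:5][CH2:8][C@@H:7](C)[C@H:3]1CC#N`

Taken from left to right as drawn, each of the two reactions is a 1,3-dipolar cycloaddition of a nitrile ylide to an alkene.

The single change between the two reactions is the group on C3: a trifluoromethyl group in the trifluoromethyl member, a cyanomethyl group in the cyanomethyl member. On the left-hand side of each reaction stand two molecules. One is the nitrile ylide, shared by both members: C2 carries a methyl group and a triple bond to N5, and N5 carries the methylene end C8, with a positive formal charge on N5 and a negative one on C8. The other is the alkene, with its C3-C7 double bond, a methyl group on C7 and the varied group on C3. On the right-hand side of each reaction stands one molecule, which contains a five-membered ring. Two bonds are new there: C2-C3 forms and C8-C7 forms. C3-C7 drops to a single bond, the carbon-nitrogen triple bond stands as a double bond, and the formal charges are gone. No pair of atoms loses its bond. The varied group sits directly on C3, an atom whose bonds change: on an alkene carbon at the left, on a ring carbon at the right, where C3 is bonded to C2 and C7.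

Two reaction energies within 1.0 kcal/mol of each other are too close to call; otherwise the more negative one is named as the lower; the structures of reactants and products were optimised once, in the gas phase, and both media use them; both reaction energies are defined alike: the difference between the separate, relaxed molecules of the two sides, with the left-hand side subtracted; the level B3LYP-D3(BJ)/def2-SVP and electronic energy are common to the four reaction energies. In the gas phase the reaction energy of the trifluoromethyl member is -73.7 kcal/mol and that of the cyanomethyl member -71.5 kcal/mol; the two differ by 2.2 kcal/mol, with the trifluoromethyl member the lower. In a conductor-like polarizable continuum model of toluene the trifluoromethyl member shows a reaction energy of -73.3 kcal/mol, the cyanomethyl member one of -71.4 kcal/mol: a difference of 1.9 kcal/mol, and the trifluoromethyl member lies lower. The difference, the cyanomethyl member's reaction energy less the trifluoromethyl member's, is itself a reaction energy: that of a formal exchange, the cyanomethyl member's reaction run forwards and the trifluoromethyl member's run backwards. The step from the gas phase to the conductor-like model of toluene changes the reaction energy of the trifluoromethyl member by +0.4 kcal/mol and that of the cyanomethyl member by +0.1 kcal/mol; the difference was +2.2 kcal/mol and becomes +1.9 kcal/mol: a change of 0.3 kcal/mol. The count for this class covers 328 pairs built from 315 reactions: the median shift of a reaction energy is 0.3 kcal/mol in size, the median change of a difference 0.2 kcal/mol; eight in ten differences change by 0.3 kcal/mol or less; for the 225 pairs that can be ranked in the gas phase, the ranking in the conductor-like model of toluene is the same in 220, reversed in none and too close to call in 5; this pair was itself counted for the class. Looking ahead to the next pair of this class, no correction is applied: the difference in the gas phase is taken over in the conductor-like model of toluene, and eight times out of ten that misses by 0.3 kcal/mol or less; the lower member stays the lower in 220 of 225 pairs that can be ranked; for a single reaction energy the median shift is 0.3 kcal/mol: above a difference's 0.2 kcal/mol, yet under twice that; the 0.3 kcal/mol reflects how the differences scatter, not how accurate the continuum model is. This pair: a change of 0.3 kcal/mol in the difference, within the 0.3 kcal/mol that covers eight pairs in ten; and the trifluoromethyl member keeps the lower reaction energy from the gas phase to the conductor-like model of toluene.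

How often such an estimate holds was counted on some computed cases of the class; for further cases it may hold less often.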